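On the left of `ClC(Cl)=[C:9]([NH+:3]1CCC1)[O-:8].[OH2:5]>>ClC(Cl)=[C:9]([N:3]1CCC1)[OH:8].[OH2:5]`, C9 carries three groups: O8 with a formal negative charge, N3 with a formal positive charge and the proton H3, and a double bond to a carbon bearing two chlorine atoms. The saturated ring in this molecule has four members. The other partner is a water molecule, O5 with H5 among its hydrogens. On the right, N3 carries neither a proton nor a formal charge, O8 carries the former H5, and the double bond at C9 is still drawn. H3-N3 breaks and H3-O5 forms; O5-H5 breaks and O8-H5 forms. The oxygen O5 leaves with H3 in place of H5.

As drawn, from left to right, this step is a proton transfer step of an addition of a nitrogen nucleophile to a heterocumulene (the proton moves in the zwitterion over one relay molecule).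

How high is the saddle point of this step? From which zero is that height counted, and how far does the number move from one level of theory to the next? Where does the step end, measured from its start?

For everything that comes now, unless something else is named, an energy here is an electronic energy at ωB97M-V/def2-TZVP on geometries from B3LYP-D3(BJ)/ma-def2-SVP (with p functions on hydrogen) in a conductor-like polarizable continuum model of water and a barrier is counted from the separated molecules; the geometries were optimised in that medium too. For this step the calculation finds a barrier of 8.2 kcal/mol above the separated molecules, in electronic energy at ωB97M-V/def2-TZVP//B3LYP-D3(BJ)/ma-def2-SVP (with p functions on hydrogen) in a conductor-like polarizable continuum model of water.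

The two partners also form a complex at the reactant end of the path, and that minimum is a starting point of its own. The same saddle point then stands at a barrier of 11.1 kcal/mol above the complex of the two partners, in electronic energy at ωB97M-V/def2-TZVP//B3LYP-D3(BJ)/ma-def2-SVP (with p functions on hydrogen) in a conductor-like polarizable continuum model of water.

The distance between the two zeros can also be read on the level that produced the geometries. Counted from the complex of the two partners the barrier in electronic energy at B3LYP-D3(BJ)/ma-def2-SVP (with p functions on hydrogen) in a conductor-like polarizable continuum model of water is 3.7 kcal/mol higher than counted from the separated molecules. Keep basis-set superposition in mind: with a double-zeta basis, partners that sit close use each other's basis functions, so the complex and the saddle point both come out a few kcal/mol too low relative to the separated molecules.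

What becomes of the count from the separated molecules when the structures stay as they are and only the level changes? Level after level on the same structures (the saddle point and the minima on both sides, from B3LYP-D3(BJ)/ma-def2-SVP (with p functions on hydrogen)), the barrier in electronic energy above the separated molecules in a conductor-like polarizable continuum model of water reads 6.6 kcal/mol at B3LYP-D3(BJ)/ma-def2-SVP (with p functions on hydrogen), 7.0 kcal/mol at M06-2X/def2-TZVP, 5.8 kcal/mol at PBE0-D3(BJ)/def2-TZVP and 8.2 kcal/mol at ωB97M-V/def2-TZVP.

Where does the step lead? The step closes on a reaction energy that comes to -0.7 kcal/mol between the minima at the two ends of the path, in electronic energy at ωB97M-V/def2-TZVP//B3LYP-D3(BJ)/ma-def2-SVP (with p functions on hydrogen) in a conductor-like polarizable continuum model of water. The same path carries a reaction energy that comes to 0.8 kcal/mol between the minima at the two ends of the path, in electronic energy at B3LYP-D3(BJ)/ma-def2-SVP (with p functions on hydrogen) in a conductor-like polarizable continuum model of water.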